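`O=[C:6]1[CH2:7][C@H:5](c2ccc(C(F)(F)F)cc2)[O:1]1`

A: C7-C5 and O1-C6 have to break, and nothing new is joined: C7-C6 rises to a double bond and C5-O1 rises to a double bond.
B: What do those labels sit on?
A: On `O=[C:6]1[CH2:7][C@H:5](c2ccc(C(F)(F)F)cc2)[O:1]1`. O1, C6, C7 and C5 make up a four-membered ring, C6 carries the exocyclic oxygen, and C5 carries the aryl ring with its trifluoromethyl group.
B: And what comes apart from it?
A: C6 and C7 leave as `C=C=O`, while C5 and O1 leave inside `O=Cc1ccc(C(F)(F)F)cc1`, which keeps the aryl ring.
B: Where does the geometry of this step come from?
A: The saddle point and the minima on both sides were optimised at B3LYP-D3(BJ)/def2-SVP in the gas phase. Every other level in this comparison is a single point on those geometries.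
B: Then three things are open. How high is the saddle point at the geometry's own level? What does the cleavage cost between the separate sides? And how far do those numbers differ at the other levels?
A: Take them in turn. The level is B3LYP-D3(BJ)/def2-SVP in the gas phase and the energies are given in electronic energy, unless something else is named; a barrier is counted from the reactant at its lowest located minimum. The step has to pass a 46.9 kcal/mol barrier in electronic energy above the reactant at its lowest located minimum at B3LYP-D3(BJ)/def2-SVP in the gas phase. The cleavage itself comes to a 27.1 kcal/mol reaction energy in electronic energy between the separate, relaxed molecules of the two sides at B3LYP-D3(BJ)/def2-SVP in the gas phase.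
B: And the next level, on those same geometries?
A: On those geometries the step has to pass a 47.3 kcal/mol barrier in electronic energy above the reactant at its lowest located minimum at B3LYP/6-31G(d)//B3LYP-D3(BJ)/def2-SVP in the gas phase. For the cleavage the calculation puts a 24.4 kcal/mol reaction energy in electronic energy between the separate, relaxed molecules of the two sides at B3LYP/6-31G(d)//B3LYP-D3(BJ)/def2-SVP in the gas phase. Going from B3LYP-D3(BJ)/def2-SVP to B3LYP/6-31G(d)//B3LYP-D3(BJ)/def2-SVP, in electronic energy in the gas phase, moves the barrier, counted from the reactant at its lowest located minimum, by 0.4 kcal/mol, which counts as about the same.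
B: And the remaining level? What stands there for the barrier and for the cleavage?
A: On the same geometries the step has to pass a 57.3 kcal/mol barrier in electronic energy above the reactant at its lowest located minimum at ωB97X-D/def2-SVP//B3LYP-D3(BJ)/def2-SVP in the gas phase. The cleavage stands at a 32.9 kcal/mol reaction energy in electronic energy between the separate, relaxed molecules of the two sides at ωB97X-D/def2-SVP//B3LYP-D3(BJ)/def2-SVP in the gas phase. Going from B3LYP-D3(BJ)/def2-SVP to ωB97X-D/def2-SVP//B3LYP-D3(BJ)/def2-SVP, in electronic energy in the gas phase, raises the barrier, counted from the reactant at its lowest located minimum, by 10.4 kcal/mol.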